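Student: How high is the barrier for splitting this triazolone ring into two fragments, and what does the transition state look like?

Tutor: Let us begin with somebody who had only the drawn structures to go on. The forecaster thought at once of a five-membered ring coming apart in a single event into a three-atom fragment and a two-atom fragment. The ring is `O=[c:3]1[nH:6][n:2][cH:8][nH:7]1`. In the drawing, C3-N6 breaks and N7-C8 breaks, and nothing new is joined. The atoms N6, N2 and C8 leave as `[N+:2](#[CH:8])[NH-:6]`, while C3 and N7, with the oxygen on C3, leave as `O=[C:3]=[NH:7]`.

The forecaster reasoned that the ring would give up its cyclic delocalization and the amide-like stabilization around C3. It reasoned that the three-atom fragment would be a charge-separated species of high energy, and that the stable two-atom fragment could not compensate for it. From this the forecaster expected a strongly uphill fragmentation, with a barrier that should lie above the energy cost of the reaction. The forecaster argued that so costly a reaction should have a late transition state, with both breaking bonds expected to be stretched beyond their ring values. It also expected C3-N6 to be the more stretched of the two, and it thought that N7-C8 would trail somewhat.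

Now to what the calculation gives, geometry before energy. The ring starts with C3-N6 at 1.38 Å at the reactant end of the path and N7-C8 at 1.38 Å. At the saddle point the calculation finds C3-N6 at 2.24 Å and N7-C8 at 2.17 Å at the transition state, and the structure there has a single imaginary frequency of 442i cm-1. For the electronic side we need one definition: by bond order is meant the Wiberg bond order in the IAO basis, by charge the IAO charge, at B3LYP-D3(BJ)/def2-SVP. With that settled, the calculation gives a bond order of 0.22 for C3-N6 at the transition state and a bond order of 0.26 for N7-C8. As a measure of progress, the two breaking bonds have made 80% of their change in bond order on average. On the two bonds relative to each other, at the transition state, C3-N6 and N7-C8 are about equally far along. On the course of the path, the path has a single stage.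

Your question about the height needs a convention: barriers are counted from the minimum at the reactant end of the path; unless something else is named they are given in electronic energy, in the gas phase, at ωB97M-V/def2-TZVP//B3LYP-D3(BJ)/def2-SVP. The calculation then gives a 91.8 kcal/mol barrier in electronic energy above the minimum at the reactant end of the path at ωB97M-V/def2-TZVP//B3LYP-D3(BJ)/def2-SVP in the gas phase. For the whole fragmentation it gives a reaction energy of 69.6 kcal/mol in electronic energy between the minima at the two ends of the path at ωB97M-V/def2-TZVP//B3LYP-D3(BJ)/def2-SVP in the gas phase.

We can now go through the guesses one at a time. On the position of the transition state along the path: the blind forecast that the transition state would be late holds: the transition state is late. On the bond from the carbonyl carbon: the blind forecast of 2.25 Å for C3-N6 at the transition state came out 0.01 Å too long, which counts as a hit. On the other breaking bond: the forecast of 2.05 Å for N7-C8 came out 0.12 Å too short, which counts as a hit. On the height of the climb: the blind forecast of 58.0 kcal/mol for the barrier in electronic energy above the minimum at the reactant end of the path at ωB97M-V/def2-TZVP//B3LYP-D3(BJ)/def2-SVP in the gas phase came out 33.8 kcal/mol too low.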